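Notes for later, starting at the reactant end: two molecules, the azide `CN=[N+]=[N-]` and the isothiocyanate `CCN=C=S`. The whole step with its labels is `C[N:9]=[N+:1]=[N-:5].CC[N:7]=[C:6]=S>>CC[n:7]1[n:9](C)[n:1][n:5][c:6]1=S`.

As drawn, from left to right, this step is a 1,3-dipolar cycloaddition of an organic azide to an isothiocyanate. This way round at the carbon-nitrogen double bond is one of several ways in which these two partners could add: at either double bond of the isothiocyanate group, and either way round at each; calculation alone does not settle which way such partners take in an experiment.

Reading the azide from its methyl end: N9 carries the methyl group and is double-bonded to N1, N1 bears the formal plus charge and is double-bonded to N5, and N5 bears the formal minus charge. In the isothiocyanate, N7 carries the ethyl group and is double-bonded to C6, and C6 is double-bonded to sulfur. Two bonds form: N9-N7 and N5-C6. The three azide nitrogens stay in a row, N9, N1, N5, and each end of that row takes a new neighbour: N9 takes N7, and N5 takes C6. N7-C6 and N9-N1 each drop to a single bond, while the sulfur stays double-bonded to C6. The methyl group stays on N9 and the ethyl group stays on N7. The drawn product has a five-membered ring of four nitrogens and one carbon. Going round it: N7, N9, N1, N5, C6, and back to N7.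

Still open for me: how high the path climbs, and where on it the top lies. Here the level is B3LYP-D3(BJ)/def2-SVP in the gas phase, energies are told in electronic energy and a barrier is measured from the complex of the two partners, save where something else is named. By bond order is meant the Wiberg bond order in the IAO basis. The path runs in one stage.

How high is the barrier? The calculation gives a 44.5 kcal/mol barrier in electronic energy above the complex of the two partners at B3LYP-D3(BJ)/def2-SVP in the gas phase. Beside that stands a 46.6 kcal/mol barrier in electronic energy above the complex of the two partners at ωB97M-V/def2-TZVP//B3LYP-D3(BJ)/def2-SVP in the gas phase.

Where does the transition state lie? The transition state comes at 41% of the stretch of the path in which the bonds change. The pair to look at here is N9-N7 with N5-C6, and once 41% of the stretch of the path in which the bonds change lies behind, the electronic energy at B3LYP-D3(BJ)/def2-SVP in the gas phase has come to 44.5 kcal/mol above the complex of the two partners; N9-N7 measures 2.06 Å (bond order 0.32), N5-C6 measures 1.87 Å (0.50).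

Is the transition state early or late? Early or late is judged here by the bond orders: on average the two forming bonds have come 36% of their way at the transition state (early under 40%, late over 60%), which makes it early; the place on the way, in per cent of the stretch, is a second measure.

Then N9-N7 and N5-C6 again, where once 74% of the stretch of the path in which the bonds change lies behind, the electronic energy at B3LYP-D3(BJ)/def2-SVP in the gas phase has come to 24.2 kcal/mol above the complex of the two partners; N9-N7 measures 1.73 Å (bond order 0.77), N5-C6 measures 1.50 Å (0.99). At 74% of that stretch the path is not yet at its end: the energy there lies 27.4 kcal/mol above the minimum at the product end of the path. The calculation finds a reaction energy that comes to -3.2 kcal/mol in electronic energy between the minima at the two ends of the path at B3LYP-D3(BJ)/def2-SVP in the gas phase.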